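Notes to self on one step, as drawn: `Cl[C:2]([CH:1]=[C:5]=[O:10])=[O:8].C[C:9](c1cccc(Cl)c1)=[O:3]>>C[C@@:9]1(c2cccc(Cl)c2)[O:8][C:2](Cl)=[CH:1][C:5](=[O:10])[O:3]1`.

The forecaster thought the two new bonds would differ sharply in electronic character. As drawn, from left to right, this step is a [4+2] cycloaddition of an alpha-oxoketene with a carbonyl compound to a 1,3-dioxin-4-one. Partner A is `[O:10]=[C:5]=[CH:1][C:2](=[O:8])Cl`, which bears C1, C2, C5, O8 and O10, and partner B is `C[C:9](=[O:3])c1cccc(Cl)c1`, which bears O3 and C9.

Reading the drawing: in partner A, C5 carries O10 and is joined to C1, C1 is joined to C2, and C2 carries the chlorine and O8. In partner B, C9 carries the methyl group, the chlorophenyl ring and O3. Two bonds form, C5-O3 and O8-C9. C2-C1 rises to a double bond, while O8-C2, C1-C5 and C9-O3 each drop to a single bond. The product is drawn with a six-membered ring.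

The forecaster reasoned that C5 should be strongly electrophilic, flanked by O10 and conjugated to the acyl chloride. The chlorine was thought to pull further electron density out of partner A. O3 should be the nucleophilic end of partner B. The forecaster concluded that C5-O3 would form first and would be well developed at the transition state. O8 was thought to be a weak nucleophile, and C9 was thought to become electrophilic only as O3 donates. The forecaster inferred that O8-C9 would lag behind. So C5-O3 should be short at the transition state, and O8-C9 should be long.

For the height of the barrier, the aryl group on C9 should stabilise developing positive character at that carbon. The forecaster judged a ketone less reactive than an aldehyde and pictured a somewhat hindered approach. The chlorine on C2 should make C5 a stronger electrophile and ease the climb. The forecaster reasoned that these effects would balance out to one estimate from the complex of the partners. The forecaster concluded that the transition state would be central overall, since one bond would be well developed and the other would have barely started.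

Now to the calculation, starting with the geometry of the saddle point. The optimised structure has C5-O3 at 1.74 Å at the transition state. The forecast of 1.80 Å for C5-O3 was 0.06 Å too long, which counts as a hit. The closed ring ends up with C5-O3 at 1.39 Å at the product end of the path.

The other new ring bond appears with O8-C9 at 2.28 Å at the transition state. The forecast of 2.40 Å for O8-C9 was 0.12 Å too long, which counts as a hit. In the closed ring the calculation has O8-C9 at 1.45 Å at the product end of the path.

What about the frontier orbitals? Partner A brings the HOMO of partner A at -7.9 eV at B3LYP-D3(BJ)/def2-SVP and the LUMO of partner A at -2.4 eV at B3LYP-D3(BJ)/def2-SVP. Partner B brings the HOMO of partner B at -7.0 eV at B3LYP-D3(BJ)/def2-SVP and the LUMO of partner B at -1.9 eV at B3LYP-D3(BJ)/def2-SVP. The gap from the HOMO of partner A to the LUMO of partner B at B3LYP-D3(BJ)/def2-SVP, 6.0 eV, is larger than the gap from the HOMO of partner B to the LUMO of partner A at B3LYP-D3(BJ)/def2-SVP, 4.6 eV.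

Next, charge and bonding along the path. The bond orders are of Wiberg's kind, in the IAO basis and the charges are IAO charges, at B3LYP-D3(BJ)/def2-SVP. Partner B has given up 0.27 e of charge at the transition state, and partner A has taken up 0.27 e of charge at the transition state. Partner B's oxygen starts with a charge of -0.40 e on O3 at the reactant end of the path and reaches a charge of -0.33 e on O3 at the transition state. Partner A's acyl oxygen starts with a charge of -0.38 e on O8 at the reactant end of the path and reaches a charge of -0.44 e on O8 at the transition state.

The forming bonds show C5-O3 with a bond order of 0.46 and O8-C9 with a bond order of 0.12. The frame of partner A has C2-C1 with a bond order of 1.27, C1-C5 with a bond order of 1.36 and O8-C2 with a bond order of 1.66. The carbonyl of partner B has C9-O3 with a bond order of 1.53, and the ketene end of partner A has O10-C5 with a bond order of 1.92. C5-O3 has covered 48% of the way to its product bond order, and O8-C9 has covered 13% of the way to its product bond order. On average the two forming bonds stand at 31% of their change in bond order, with a synchronicity of 0.44 at the transition state. On the overall look of the saddle point: the blind forecast that the transition state would be central does not hold: this is an early transition state.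

Last comes the energy of the step. The level is B3LYP-D3(BJ)/def2-TZVP//B3LYP-D3(BJ)/def2-SVP in the gas phase and the energies are given in electronic energy, unless something else is named; a barrier is counted from the complex of the two partners. Across the whole path the calculation has a -4.9 kcal/mol reaction energy in electronic energy between the minima at the two ends of the path at B3LYP-D3(BJ)/def2-TZVP//B3LYP-D3(BJ)/def2-SVP in the gas phase. Between those two ends stands a barrier in electronic energy above the complex of the two partners at B3LYP-D3(BJ)/def2-TZVP//B3LYP-D3(BJ)/def2-SVP in the gas phase that comes to 9.8 kcal/mol. The blind forecast of 15.0 kcal/mol for the barrier in electronic energy above the complex of the two partners at B3LYP-D3(BJ)/def2-TZVP//B3LYP-D3(BJ)/def2-SVP in the gas phase was 5.2 kcal/mol too high. On the same geometries the more reliable ωB97M-V/def2-TZVP gives this step a reaction energy of -12.4 kcal/mol.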